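The bonds to be made and broken can be read from the labels of the reaction as drawn: `CC(C)/[CH:5]=[S+:1]/[O-:8].C/[CH:3]=[CH:6]\c1ccoc1>>CC(C)[C@@H:5]1[S:1][O:8][C@@H:3](C)[C@H:6]1c1ccoc1`. The step drawn here, read from left to right, is a 1,3-dipolar cycloaddition of a sulfine (a thiocarbonyl oxide) to an alkene. Two bonds form, C5-C6 and O8-C3, and no bond breaks outright. C5-S1 drops to a single bond, and C6-C3 drops to a single bond. One partner, `CC(C)/[CH:5]=[S+:1]/[O-:8]`, is the sulfine. Its C5 is doubly bonded to S1, and S1 is singly bonded to O8; S1 bears the formal positive charge and O8 the formal negative charge. C5 also bears one hydrogen and an isopropyl group, and the drawing places that group and O8 trans across the double bond to S1. The other partner, `C/[CH:3]=[CH:6]\c1ccoc1`, is the alkene, with its double bond between C3 and C6. C3 bears one hydrogen and a methyl group. C6 bears one hydrogen and a furan ring, attached through a ring carbon one atom removed from the ring oxygen. The methyl group and the furan ring are drawn cis across the alkene double bond. None of the bonds of the furan ring stands among those that change. The new bonds join the isopropyl-bearing C5 to the furan-bearing C6, and O8 to the methyl-bearing C3. The product, `CC(C)[C@@H:5]1[S:1][O:8][C@@H:3](C)[C@H:6]1c1ccoc1`, holds a new saturated ring closed through S1, O8, C3, C6 and C5, and it carries no formal charge on S1 or O8. C5, C6 and C3 are drawn as stereocentres, each with one hydrogen and its original substituent. Counted from the separated molecules: electronic energies, gas phase, geometries from B3LYP-D3(BJ)/def2-SVP throughout. The barrier of this step: 7.2 kcal/mol at B3LYP-D3(BJ)/def2-SVP; 18.4 kcal/mol at ωB97M-V/def2-TZVP; the move, +11.2 kcal/mol. Among the 423 steps of its class computed alike the median move is +11.7 kcal/mol; between +10.7 kcal/mol and +12.6 kcal/mol lie eight of ten: this step lies inside that span. Add the class's median to a barrier at B3LYP-D3(BJ)/def2-SVP: in eight of ten or more of these steps the sum lay within 1.0 kcal/mol of the barrier at ωB97M-V/def2-TZVP; on a next step of the class allow for as much. For this step the sum is 18.9 kcal/mol and the barrier at ωB97M-V/def2-TZVP 18.4 kcal/mol: 0.5 kcal/mol apart, within the allowance.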